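`COC(=O)[N:4]=[N+:9]=[N-:7].C[Si](C)(C)O[CH:6]=[CH2:1]`

Five atoms make up the ring in which the bonds change: N4, N9 and N7 of the azide, and C6 and C1 of the alkene. The step as drawn runs `COC(=O)[N:4]=[N+:9]=[N-:7].C[Si](C)(C)O[CH:6]=[CH2:1]>>COC(=O)[N:4]1[N:9]=[N:7][CH2:1][C@@H:6]1O[Si](C)(C)C`. The step drawn here, read from left to right, is a 1,3-dipolar cycloaddition of an azide to an alkene. In `COC(=O)[N:4]=[N+:9]=[N-:7]` the ester group stands on N4, N9 is the central nitrogen and N7 the terminal one. In `[CH2:1]=[CH:6]O[Si](C)(C)C` the trimethylsilyloxy group stands on C6, and C1 is the methylene end of the double bond. Across the arrow N4 becomes bonded to C6 and N7 to C1: two bonds form, N4-C6 and N7-C1. N4-N9 drops to a single bond, and C6-C1 drops to a single bond. The product `COC(=O)[N:4]1[N:9]=[N:7][CH2:1][C@@H:6]1O[Si](C)(C)C` is a five-membered ring of three nitrogens and two carbons, with the ester group still on N4 and the trimethylsilyloxy group still on C6. The drawn structures leave three things open: the height of the path, the place of the transition state and the sequence of N7-C1 and N4-C6.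

For what comes next, the level is B3LYP-D3(BJ)/def2-SVP in the gas phase, the energies are given in electronic energy and a barrier is counted from the complex of the two partners, unless something else is named. Likewise, bond orders are Wiberg bond orders in the IAO basis. Where does the transition state lie on the path? The transition state comes at 36% of the stretch of the path in which the bonds change. The atoms to watch are N4 with C6 and N7 with C1: once 36% of the stretch of the path in which the bonds change lies behind, the electronic energy at B3LYP-D3(BJ)/def2-SVP in the gas phase has come to 13.3 kcal/mol above the complex of the two partners; N4-C6 measures 2.37 Å (bond order 0.19), N7-C1 measures 2.02 Å (0.44). How high is the barrier? The step faces a 13.3 kcal/mol barrier in electronic energy above the complex of the two partners at B3LYP-D3(BJ)/def2-SVP in the gas phase. A second level of theory gives a 19.5 kcal/mol barrier in electronic energy above the complex of the two partners at ωB97M-V/def2-TZVP//B3LYP-D3(BJ)/def2-SVP in the gas phase. Is the transition state early or late in terms of the forming bonds? At the transition state the two forming bonds stand, on average, at 33% of their change in bond order; under 40% counts as early and over 60% as late, so it is early; the per cent of the stretch measures something else, the place on the way. Which of the two new bonds has come further there? At the transition state, N7-C1 is further along than N4-C6. Do they change together or one after the other? Along the path N7-C1 changes before N4-C6. The path runs in one stage. At what points do N7-C1 and N4-C6 reach the middle of their change? N7-C1 has made half of its change by 39% of the stretch of the path in which the bonds change, and N4-C6 has made half of its change by 65% of that stretch. N4-C6 and N7-C1 are the bonds to read again: once 97% of the stretch of the path in which the bonds change lies behind, the electronic energy at B3LYP-D3(BJ)/def2-SVP in the gas phase has come to 12.5 kcal/mol below the complex of the two partners; N4-C6 measures 1.64 Å (bond order 0.82), N7-C1 measures 1.47 Å (0.99). The path goes on beyond the point at 97% of that stretch: the energy there is still 13.9 kcal/mol above the minimum at the product end of the path. The calculation gives a reaction energy of -26.4 kcal/mol in electronic energy between the minima at the two ends of the path at B3LYP-D3(BJ)/def2-SVP in the gas phase.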